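`C[C:2]([CH3:5])=[CH:3][C-:4](C)[N+:6]#[C:8]c1ccc(C#N)cc1`

One bond has to be made and one broken in this reaction, H5-C8 made and H5-C5 broken: `C[C:2]([CH3:5])=[CH:3][C-:4](C)[N+:6]#[C:8]c1ccc(C#N)cc1>>C[C:2](=[CH2:5])/[CH:3]=[C:4](C)\[N:6]=[CH:8]\c1ccc(C#N)cc1`. As drawn, from left to right, this step is a [1,6] shift of hydrogen from a methyl group, cis to the dipole on the far carbon of the vinyl group, to the nitrile carbon of a C-vinyl nitrile ylide, giving a 2-azatriene. In the reactant, C5 is a methyl carbon with three hydrogens, H5 among them. It is bonded to C2, which carries a second methyl group and is drawn double-bonded to C3. C3 has one hydrogen and is joined to C4. C4 carries a methyl group and the formal negative charge, and its remaining neighbour is N6, which carries the formal positive charge. N6 is drawn triple-bonded to C8. C8 has no hydrogen, and its one other neighbour is a benzene ring with a cyano group para to it. Six atoms make up the chain between the two ends of the shift: C5, C2, C3, C4, N6 and C8. H5 passes from C5 to C8. C5 is left with two hydrogens and becomes the methylene end of the product. C5-C2 rises to a double bond, C2-C3 drops to a single bond, and C3-C4 rises to a double bond. The formal charges on C4 and N6 are gone in the product. There, N6 is drawn double-bonded to C8, and C8 carries the former H5 and the benzene ring. A solvent model enters by single points alone, on the geometries optimised in the gas phase; the zero of every barrier is the reactant at its lowest located minimum; every barrier here is an electronic energy at B3LYP-D3(BJ)/def2-SVP. This step's barrier stands at 11.8 kcal/mol in a conductor-like polarizable continuum model of acetonitrile and at 12.3 kcal/mol in the SMD (solvation model based on density) continuum model of acetonitrile; the shift with the change of model is +0.5 kcal/mol. Looking at all 166 counted steps of this class, the shifts centre on a median of +0.6 kcal/mol, with eight of ten inside +0.5 kcal/mol to +0.8 kcal/mol; this step, itself counted, lies at the lower edge of that span. Where a further step of this class comes in, the class's rule gives that step's barrier in the SMD model of acetonitrile as the one in the conductor-like model of acetonitrile plus 0.6 kcal/mol; the margin on that is 0.2 kcal/mol, the farthest that the span runs from its median; such a margin leaves each model's own error aside. This step's barrier by the rule is 11.8 kcal/mol plus 0.6 kcal/mol, which is 12.4 kcal/mol, and the calculation in the SMD model of acetonitrile has 12.3 kcal/mol; the two lie 0.1 kcal/mol apart, inside the margin; with nothing added the gap would be 0.5 kcal/mol.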